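Let us begin with the ring of five atoms in which the bonds change, and put the whole step on the board: `C[N:8]=[N+:4]=[N-:7].S=[C:9]=[N:1]c1ccccc1>>C[n:8]1[n:4][n:7][n:1](-c2ccccc2)[c:9]1=S`. N8, N4 and N7 are the azide chain, with the methyl group on N8. C9 and N1 come from the isothiocyanate, with the phenyl group on N1 and the sulfur on C9. Two bonds form, N8-C9 and N7-N1, and these close the ring. C9-N1 drops to a single bond, and so does N8-N4. The sulfur stays on C9 through a carbon-sulfur double bond.

The step drawn here, read from left to right, is a 1,3-dipolar cycloaddition of an organic azide to an isothiocyanate. This way round at the carbon-nitrogen double bond is one of several ways in which these two partners could add: at either double bond of the isothiocyanate group, and either way round at each; calculation alone does not settle which way such partners take in an experiment.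

We have one saddle point on the board, and we ask two plain things of it. How high does it stand? And what exactly do we mean by the barrier, when one saddle point can be quoted in several kinds of energy and at several levels of theory?

We fix the setting, unless another is named: electronic energy, ωB97M-V/def2-TZVP//B3LYP-D3(BJ)/def2-SVP, the gas phase, with a barrier measured from the separated molecules. Our starting number is then a barrier of 21.2 kcal/mol above the separated molecules, in electronic energy at ωB97M-V/def2-TZVP//B3LYP-D3(BJ)/def2-SVP in the gas phase.

Let us walk through the kinds of energy, one at a time. Zero-point energy comes in now, giving a barrier of 22.1 kcal/mol above the separated molecules, in electronic energy with zero-point energy at ωB97M-V/def2-TZVP//B3LYP-D3(BJ)/def2-SVP in the gas phase. Going from electronic energy to electronic energy with zero-point energy at B3LYP-D3(BJ)/def2-SVP in the gas phase moves the barrier, counted from the separated molecules, by 0.9 kcal/mol: the two values count as about the same. Enthalpy is the next kind, and here we write a barrier of 21.6 kcal/mol above the separated molecules, in enthalpy at ωB97M-V/def2-TZVP//B3LYP-D3(BJ)/def2-SVP in the gas phase. Going from electronic energy to enthalpy at B3LYP-D3(BJ)/def2-SVP in the gas phase moves the barrier, counted from the separated molecules, by 0.4 kcal/mol: the two values count as about the same. Free energy comes next, and the board now carries a barrier of 34.8 kcal/mol above the separated molecules, in free energy (harmonic, 1 atm) at ωB97M-V/def2-TZVP//B3LYP-D3(BJ)/def2-SVP in the gas phase. Going from electronic energy to free energy (harmonic, 1 atm) at B3LYP-D3(BJ)/def2-SVP in the gas phase raises the barrier, counted from the separated molecules, by 13.6 kcal/mol.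

The treatment of low modes after Grimme gives each vibration an entropy between that of a harmonic oscillator and that of a free rotor, closer to the rotor the softer the vibration, while zero-point energy and enthalpy stay harmonic. With that treatment we write a barrier of 35.2 kcal/mol above the separated molecules, in free energy (low modes after Grimme, 1 atm) at ωB97M-V/def2-TZVP//B3LYP-D3(BJ)/def2-SVP in the gas phase. Going from electronic energy to free energy (low modes after Grimme, 1 atm) at B3LYP-D3(BJ)/def2-SVP in the gas phase raises the barrier, counted from the separated molecules, by 14.0 kcal/mol.

The standard state is the last thing we change among the kinds of energy. The calculation has a barrier of 32.9 kcal/mol above the separated molecules, in free energy (harmonic, 1 M) at ωB97M-V/def2-TZVP//B3LYP-D3(BJ)/def2-SVP in the gas phase. With the low modes treated as before, we reach a barrier of 33.3 kcal/mol above the separated molecules, in free energy (low modes after Grimme, 1 M) at ωB97M-V/def2-TZVP//B3LYP-D3(BJ)/def2-SVP in the gas phase.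

Now we keep the geometries exactly as they are and change only the level of theory. With the saddle point and the minima on both sides kept as optimised at B3LYP-D3(BJ)/def2-SVP, the barrier in electronic energy above the separated molecules in the gas phase comes to 17.3 kcal/mol at B3LYP-D3(BJ)/def2-SVP, 18.1 kcal/mol at B3LYP-D3(BJ)/6-31G(d), 21.9 kcal/mol at ωB97X-D/6-311+G(d,p) and 21.2 kcal/mol at ωB97M-V/def2-TZVP. Two of these we set beside the geometry's own level, one after the other. From B3LYP-D3(BJ)/def2-SVP to B3LYP-D3(BJ)/6-31G(d)//B3LYP-D3(BJ)/def2-SVP the barrier, counted from the separated molecules, moves by 0.8 kcal/mol: the two values count as about the same; both barriers are in electronic energy in the gas phase. From B3LYP-D3(BJ)/def2-SVP to ωB97X-D/6-311+G(d,p)//B3LYP-D3(BJ)/def2-SVP the barrier, counted from the separated molecules, rises by 4.6 kcal/mol; both barriers are in electronic energy in the gas phase.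

Where does the step lead? The path has a reaction energy of -23.4 kcal/mol between the minima at the two ends of the path, in electronic energy at B3LYP-D3(BJ)/def2-SVP in the gas phase. The calculation also finds a reaction energy of -29.5 kcal/mol between the minima at the two ends of the path, in electronic energy at ωB97M-V/def2-TZVP//B3LYP-D3(BJ)/def2-SVP in the gas phase.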